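Groups at the reacting atoms, as drawn in `FC(F)[S@@:2]([S:9][CH3:6])=[O:1]`: S2 carries a difluoromethyl group, the doubly bonded O1 and S9, and S9 carries the methyl carbon C6, with H6 as the name for the one of its three hydrogens that moves. The whole step: `FC(F)[S@@:2]([S:9][CH3:6])=[O:1]>>[CH2:6]=[S:9].FC(F)[S:2][OH:1]`. As drawn, from left to right, this step is a syn elimination of a thiosulfinate over five centres, giving a thiocarbonyl compound and a sulfenic acid. The left side is this one molecule. The right side has two: the thiocarbonyl compound `[CH2:6]=[S:9]`, thioformaldehyde, with C6 doubly bonded to S9, and the sulfenic acid `FC(F)[S:2][OH:1]`, where S2 bears the difluoromethyl group and O1, and O1 bears the former H6. New on the product side is the H6-O1 bond. Gone are the H6-C6 bond and the S9-S2 bond. C6-S9 rises to a double bond, and S2-O1 drops to a single bond. H6 passes from C6 to O1. Besides S9, C6 bears only hydrogens. S2 is drawn as a stereocentre in the reactant; in the sulfenic acid it has two neighbours and carries no such mark.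

One set of geometries, optimised at B3LYP-D3(BJ)/def2-SVP, serves both levels; a reaction energy is the difference between the separate, relaxed molecules of the two sides; the comparison is of electronic energies in the gas phase. At M06-2X/def2-TZVP this step's reaction energy is 20.9 kcal/mol; at ωB97M-V/def2-TZVP it is 21.8 kcal/mol, a shift of +0.9 kcal/mol. Within the class, over 96 counted steps, the shift has its median at +1.5 kcal/mol; +0.9 kcal/mol to +2.0 kcal/mol holds eight of ten; this step is among those counted and lies at the lower end of that span. As to a further step of the class, its reaction energy at M06-2X/def2-TZVP plus 1.5 kcal/mol stands for the one at ωB97M-V/def2-TZVP, with a margin of 0.6 kcal/mol (how far that span reaches from its median); such a margin covers the move from one level to the other and says nothing of the error left at the second. Worked on this step, 20.9 kcal/mol plus 1.5 kcal/mol makes 22.4 kcal/mol; the calculation at ωB97M-V/def2-TZVP has 21.8 kcal/mol; the two values lie 0.6 kcal/mol apart, inside the margin; the rule aside, 0.9 kcal/mol separates the value at M06-2X/def2-TZVP from the value at ωB97M-V/def2-TZVP.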